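On the left of `C[O:7][C:9][CH2:3]C1OCCO1>>C[O:7]/[CH:9]=[CH:3]\C1OCCO1`, C9 has two neighbours only: O7, which carries a methyl group, and C3. C3 holds two hydrogens, one of them H3, and a ring. That ring has five members, two of them oxygen, and the carbon between those two oxygens is the one joined to the chain.

As drawn, from left to right, this step is a 1,2-shift of hydrogen in a singlet carbene.

What must change can be read from the two sides. The H3-C3 bond breaks, the H3-C9 bond forms, and C3-C9 rises to a double bond. On the right, C9 bears the former H3 and O7, while C3 bears the ring and its other hydrogen.

How high is the saddle point between these two ends, and what does its height depend on? This one saddle point carries several barriers, each correct in its own terms. What follows is electronic energy at ωB97M-V/def2-TZVP on geometries from B3LYP-D3(BJ)/def2-SVP in the gas phase wherever nothing else is named, with each barrier counted from the reactant at its lowest located minimum. On that footing the calculation gives a barrier of 27.0 kcal/mol in electronic energy above the reactant at its lowest located minimum at ωB97M-V/def2-TZVP//B3LYP-D3(BJ)/def2-SVP in the gas phase.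

What does zero-point energy contribute? With it included, the step has a barrier of 24.5 kcal/mol in electronic energy with zero-point energy above the reactant at its lowest located minimum at ωB97M-V/def2-TZVP//B3LYP-D3(BJ)/def2-SVP in the gas phase.

And the enthalpy? The saddle point presents a barrier of 24.5 kcal/mol in enthalpy above the reactant at its lowest located minimum at ωB97M-V/def2-TZVP//B3LYP-D3(BJ)/def2-SVP in the gas phase.

Free energy comes next, and here the treatment of the low modes is a choice. The harmonic treatment gives a barrier of 24.4 kcal/mol in free energy (harmonic, 1 atm) above the reactant at its lowest located minimum at ωB97M-V/def2-TZVP//B3LYP-D3(BJ)/def2-SVP in the gas phase. With the other treatment of the low modes, the step arrives at a barrier of 24.5 kcal/mol in free energy (low modes after Grimme, 1 atm) above the reactant at its lowest located minimum at ωB97M-V/def2-TZVP//B3LYP-D3(BJ)/def2-SVP in the gas phase.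

Which standard state is meant? The standard state of a free energy for a dissolved species is the fixed concentration to which that species is referred. On that basis, the harmonic treatment gives a barrier of 24.4 kcal/mol in free energy (harmonic, 1 M) above the reactant at its lowest located minimum at ωB97M-V/def2-TZVP//B3LYP-D3(BJ)/def2-SVP in the gas phase. The treatment of the low modes, on the same basis, gives a barrier of 24.5 kcal/mol in free energy (low modes after Grimme, 1 M) above the reactant at its lowest located minimum at ωB97M-V/def2-TZVP//B3LYP-D3(BJ)/def2-SVP in the gas phase.

Where does the step lead? The path shows a reaction energy in electronic energy between the minima at the two ends of the path at B3LYP-D3(BJ)/def2-SVP in the gas phase that comes to -50.5 kcal/mol. The step has a reaction energy in electronic energy between the minima at the two ends of the path at ωB97M-V/def2-TZVP//B3LYP-D3(BJ)/def2-SVP in the gas phase that comes to -47.2 kcal/mol.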